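I start with the drawing: `CC(C)[C:6]#[N+:7][O-:8].c1csc([C:9]#[CH:5])c1>>CC(C)[c:6]1[n:7][o:8][cH:5][c:9]1-c1cccs1`. An isopropyl group sits on C6. C6 is bonded to N7, and N7 to O8. N7 carries a formal positive charge and O8 a formal negative one. On the other partner, a thiophene ring sits on C9, and C5 is the terminal carbon with its hydrogen. So the two substituted carbons will face each other.

As drawn, from left to right, this step is a 1,3-dipolar cycloaddition of a nitrile oxide to an alkyne.

I commit to the bonds. C6-C9 forms. O8-C5 forms. The product holds a five-membered ring, with the isopropyl group and the thiophene ring on neighbouring carbons.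

How high is the climb? The forecaster reasoned that neither group would strongly polarise either partner. It expected the barrier to come mainly from the nitrile oxide and the alkyne themselves. It thought the rigid linear shape of both partners would keep that barrier up. The forecaster expected the two neighbouring groups to raise it a little.

And the energy of the whole step? The forecaster expected an exothermic reaction. It reasoned that two pi bonds would be traded for two new sigma bonds. It thought the new ring would add to that gain through conjugation with the thiophene ring.

I need a convention now: what follows is electronic energy at ωB97M-V/def2-TZVP on geometries from B3LYP-D3(BJ)/def2-SVP in the gas phase, with each barrier counted from the separated molecules, wherever nothing else is named. I write down a barrier of 14.4 kcal/mol at ωB97M-V/def2-TZVP//B3LYP-D3(BJ)/def2-SVP in the gas phase, in electronic energy, above the separated molecules. The blind forecast of 13.5 kcal/mol for the barrier in electronic energy above the separated molecules at ωB97M-V/def2-TZVP//B3LYP-D3(BJ)/def2-SVP in the gas phase proved 0.9 kcal/mol too low, which counts as a hit.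

Now I walk through the kinds of energy, one at a time. Zero-point energy comes in, and I get a barrier of 15.1 kcal/mol at ωB97M-V/def2-TZVP//B3LYP-D3(BJ)/def2-SVP in the gas phase, in electronic energy with zero-point energy, above the separated molecules. Going from electronic energy to electronic energy with zero-point energy at B3LYP-D3(BJ)/def2-SVP in the gas phase moves the barrier, counted from the separated molecules, by 0.7 kcal/mol: the two values count as about the same.

The enthalpy of activation is the enthalpy difference between the saddle point and the separated molecules: electronic energy plus zero-point energy, thermal energy and a pressure-volume term. I note a barrier of 14.7 kcal/mol at ωB97M-V/def2-TZVP//B3LYP-D3(BJ)/def2-SVP in the gas phase, in enthalpy, above the separated molecules. Going from electronic energy to enthalpy at B3LYP-D3(BJ)/def2-SVP in the gas phase moves the barrier, counted from the separated molecules, by 0.3 kcal/mol: the two values count as about the same.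

Free energy is next, and the climb stands at a barrier of 27.8 kcal/mol at ωB97M-V/def2-TZVP//B3LYP-D3(BJ)/def2-SVP in the gas phase, in free energy (harmonic, 1 atm), above the separated molecules. Going from electronic energy to free energy (harmonic, 1 atm) at B3LYP-D3(BJ)/def2-SVP in the gas phase raises the barrier, counted from the separated molecules, by 13.4 kcal/mol. I treat the low modes differently and arrive at a barrier of 28.7 kcal/mol at ωB97M-V/def2-TZVP//B3LYP-D3(BJ)/def2-SVP in the gas phase, in free energy (low modes after Grimme, 1 atm), above the separated molecules.

The standard state is my last switch here. The harmonic treatment then comes to a barrier of 25.9 kcal/mol at ωB97M-V/def2-TZVP//B3LYP-D3(BJ)/def2-SVP in the gas phase, in free energy (harmonic, 1 M), above the separated molecules. The Grimme treatment comes to a barrier of 26.8 kcal/mol at ωB97M-V/def2-TZVP//B3LYP-D3(BJ)/def2-SVP in the gas phase, in free energy (low modes after Grimme, 1 M), above the separated molecules.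

I go back to electronic energy and keep the geometries fixed. On the geometries optimised at B3LYP-D3(BJ)/def2-SVP, the saddle point's and those of the minima on both sides, the barrier in electronic energy above the separated molecules in the gas phase comes to 10.2 kcal/mol at B3LYP-D3(BJ)/def2-SVP, 15.3 kcal/mol at ωB97X-D/6-311+G(d,p), 13.8 kcal/mol at ωB97X-D/def2-SVP, 17.0 kcal/mol at ωB97X-D/def2-TZVP and 14.4 kcal/mol at ωB97M-V/def2-TZVP.

I measure each step away from the level that made the geometries. Going from B3LYP-D3(BJ)/def2-SVP to ωB97X-D/def2-SVP//B3LYP-D3(BJ)/def2-SVP, in electronic energy in the gas phase, raises the barrier, counted from the separated molecules, by 3.6 kcal/mol. Going from B3LYP-D3(BJ)/def2-SVP to ωB97X-D/6-311+G(d,p)//B3LYP-D3(BJ)/def2-SVP, in electronic energy in the gas phase, raises the barrier, counted from the separated molecules, by 5.1 kcal/mol. Going from B3LYP-D3(BJ)/def2-SVP to ωB97X-D/def2-TZVP//B3LYP-D3(BJ)/def2-SVP, in electronic energy in the gas phase, raises the barrier, counted from the separated molecules, by 6.8 kcal/mol.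

Where does the step lead? The path has a reaction energy of -76.7 kcal/mol at ωB97M-V/def2-TZVP//B3LYP-D3(BJ)/def2-SVP in the gas phase, in electronic energy, between the minima at the two ends of the path. The same path has a reaction energy of -71.8 kcal/mol at B3LYP-D3(BJ)/def2-SVP in the gas phase, in electronic energy, between the minima at the two ends of the path. The step has a reaction energy of -81.9 kcal/mol at ωB97M-V/def2-TZVP//B3LYP-D3(BJ)/def2-SVP in the gas phase, in electronic energy, between the separate, relaxed molecules of the two sides. The blind forecast of -62.0 kcal/mol for the reaction energy in electronic energy between the separate, relaxed molecules of the two sides at ωB97M-V/def2-TZVP//B3LYP-D3(BJ)/def2-SVP in the gas phase proved 19.9 kcal/mol too high.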